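`[cH:1]1[c:6]2c(cc[cH:7][c:4]2-[c:3]2[c:2](C(F)(F)F)[nH]n[cH:5]2)n(c1)C([C@@H]1CCCN1C#N)=O`
`C(Oc1ccc(cc1)[C@H](Cc1nnn[nH]1)C#CC)c1[cH:9][c:11]2c(s[cH:14][c:17]2-[c:12]2[c:15](C(F)(F)[F:10])ccc[cH:18]2)cc1`

The bond C4-C3 is the moving part of case A, `[cH:1]1[c:6]2c(cc[cH:7][c:4]2-[c:3]2[c:2](C(F)(F)F)[nH]n[cH:5]2)n(c1)C([C@@H]1CCCN1C#N)=O`, and it joins the six-membered carbon ring of an indole unit to a five-membered ring holding two adjacent nitrogen atoms. The indole nitrogen carries a carbonyl group, which leads on to a pyrrolidine ring with a cyano group on its nitrogen. The bond C12-C17 has the same role in case B, `C(Oc1ccc(cc1)[C@H](Cc1nnn[nH]1)C#CC)c1[cH:9][c:11]2c(s[cH:14][c:17]2-[c:12]2[c:15](C(F)(F)[F:10])ccc[cH:18]2)cc1`, where it joins a benzene ring to the five-membered sulfur ring of a benzothiophene unit. The benzene half of that unit carries, through an ether link, a further benzene ring with a side chain ending in a tetrazole ring. In each the step is the passage of two joined aromatic rings through one plane. Both axes link a six-membered ring to a five-membered ring, and no bond forms or breaks in either step. The neural network potential OrbMol v2 provided both geometries and energies. The drawings part in the placing of the groups: in case A the trifluoromethyl group stands on the five-membered ring and the ring fusion on the six-membered ring, while case B has the reverse arrangement.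

Around C4-C3 of case A, C7 bears a hydrogen, C6 belongs to a fused ring, C5 bears a hydrogen and C2 bears a trifluoromethyl group. In the flat form of case A C6 lines up with C5, and C7 with C2. The twist of one ring against the other of case A moves from about 50° through 0° at the saddle to about 50°. The hydrogen H1 sits on the carbon bonded to C6, in the five-membered ring of the indole unit, and H5 sits on C5, which is bonded to a ring nitrogen. On the edge where C6 of case A faces C5, the closest contact at the saddle point is H1···H5 at 1.85 Å.

Of the four atoms beside the axis of case B, C11 belongs to a fused ring, C14 bears a hydrogen, C15 bears a trifluoromethyl group and C18 bears a hydrogen. At the transition state C15 of case B faces C14 and C18 faces C11. The twist of one ring against the other of case B moves from about 85° through 6° in the transition state to about 60°, and the torsion C15-C12-C17-C11 of case B is 170° in the transition structure. C12-C17 of case B moves from 1.49 Å through 1.50 Å in the transition state to 1.48 Å, and the angle C12-C17-C14 of case B moves from 128° through 124° in the transition structure to 126°. Here F10 belongs to the trifluoromethyl group, H14 stands on C14 beside the sulfur atom, H18 stands on C18, and H9 stands on the benzene carbon bonded to C11. Where C15 of case B passes C14, F10···H14 closes to 2.05 Å in the transition structure, and where C18 of case B passes C11, H18···H9 closes to 1.60 Å at the saddle.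

The potential approximates ωB97M-V in def2-TZVPD. Both energy profiles run from the start through the saddle point to the end. The scale is gas-phase electronic energy, from the starting form. The profiles contain a saddle point 4.9 kcal/mol above the start for case A and a 16.2 kcal/mol barrier for case B. Each barrier comes from one starting conformer only. The end of case A lies at 0.0 kcal/mol against the start, which counts as level, and the end of case B lies at 0.7 kcal/mol against the start, which counts as level. One saddle point was found in each molecule, and more may exist. The two barriers can now be set side by side. From case A to case B the barrier goes up by 11.3 kcal/mol. Beyond the axis, the drawings differ in the fused unit, the side chains and the ring that bears the trifluoromethyl group. These are different molecules, so a gap in barrier need not come from the axis alone.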